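In `C[N:8]=[N+:7]=[N-:2]` a methyl group sits on N8, N7 carries the positive formal charge and N2 the negative one. In `COC(=O)C[C:9]#[CH:1]` C1 bears a hydrogen and is joined by a triple bond to C9. C9 bears a methylene group, and this carries the ester group. The step as drawn is `C[N:8]=[N+:7]=[N-:2].COC(=O)C[C:9]#[CH:1]>>COC(=O)C[c:9]1[n:2][n:7][n:8](C)[cH:1]1`.

As drawn, from left to right, this step is a 1,3-dipolar cycloaddition of an azide to an alkyne.

Two new bonds appear, N8-C1 and N2-C9, and at the transition state the reacting atoms form a ring of five atoms. The forecaster reasoned that the methylene group would insulate the ester group from the triple bond. It reasoned that the alkyne would behave almost like one with a plain alkyl group. The forecaster judged that the azide partner would be just as unactivated. Both partners would have to bend in the transition state, and the frontier orbital gaps should be large. The forecaster reasoned that these costs would set the height of the barrier. For the reaction energy, the forecaster reasoned that one carbon-carbon pi bond and one nitrogen-nitrogen pi bond would give way to two new sigma bonds. It expected the closing ring to add a further gain.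

Unless the sentence names something else, read every energy as electronic energy at ωB97M-V/def2-TZVP on geometries from B3LYP-D3(BJ)/def2-SVP in the gas phase and every barrier as measured from the separated molecules. The calculation places the saddle point at a 19.5 kcal/mol barrier above the separated molecules, in electronic energy at ωB97M-V/def2-TZVP//B3LYP-D3(BJ)/def2-SVP in the gas phase. As to the height of the climb, the blind forecast of 25.0 kcal/mol for the barrier in electronic energy above the separated molecules at ωB97M-V/def2-TZVP//B3LYP-D3(BJ)/def2-SVP in the gas phase proved 5.5 kcal/mol too high.

This figure is one of several for the same saddle point. Zero-point energy is the vibrational energy that a molecule keeps even in its lowest vibrational state. Its inclusion brings a 20.4 kcal/mol barrier above the separated molecules, in electronic energy with zero-point energy at ωB97M-V/def2-TZVP//B3LYP-D3(BJ)/def2-SVP in the gas phase. Enthalpy gives a 20.0 kcal/mol barrier above the separated molecules, in enthalpy at ωB97M-V/def2-TZVP//B3LYP-D3(BJ)/def2-SVP in the gas phase. With free energy the figure becomes a 31.4 kcal/mol barrier above the separated molecules, in free energy (harmonic, 1 atm) at ωB97M-V/def2-TZVP//B3LYP-D3(BJ)/def2-SVP in the gas phase. Expressed as a shift, the barrier, counted from the separated molecules, rises by 11.9 kcal/mol when free energy (harmonic, 1 atm) takes the place of electronic energy at B3LYP-D3(BJ)/def2-SVP in the gas phase. The treatment of the low modes then gives a 32.6 kcal/mol barrier above the separated molecules, in free energy (low modes after Grimme, 1 atm) at ωB97M-V/def2-TZVP//B3LYP-D3(BJ)/def2-SVP in the gas phase. A change of standard state brings a 29.5 kcal/mol barrier above the separated molecules, in free energy (harmonic, 1 M) at ωB97M-V/def2-TZVP//B3LYP-D3(BJ)/def2-SVP in the gas phase. The same change applied to the low-mode treatment brings a 30.7 kcal/mol barrier above the separated molecules, in free energy (low modes after Grimme, 1 M) at ωB97M-V/def2-TZVP//B3LYP-D3(BJ)/def2-SVP in the gas phase.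

The geometries can stay in place while the method of the energy changes. With the saddle point and the minima on both sides kept as optimised at B3LYP-D3(BJ)/def2-SVP, the barrier in electronic energy above the separated molecules in the gas phase comes to 14.2 kcal/mol at B3LYP-D3(BJ)/def2-SVP, 13.2 kcal/mol at B3LYP-D3(BJ)/6-31G(d), 18.1 kcal/mol at ωB97X-D/def2-SVP, 21.7 kcal/mol at ωB97X-D/def2-TZVP and 19.5 kcal/mol at ωB97M-V/def2-TZVP. Taken one change at a time, in electronic energy in the gas phase, the change from B3LYP-D3(BJ)/def2-SVP to B3LYP-D3(BJ)/6-31G(d)//B3LYP-D3(BJ)/def2-SVP moves the barrier, counted from the separated molecules, by 1.0 kcal/mol: the two values count as about the same. Next, in electronic energy in the gas phase, the change from B3LYP-D3(BJ)/def2-SVP to ωB97X-D/def2-SVP//B3LYP-D3(BJ)/def2-SVP raises the barrier, counted from the separated molecules, by 3.9 kcal/mol. In the third comparison, in electronic energy in the gas phase, the change from B3LYP-D3(BJ)/def2-SVP to ωB97X-D/def2-TZVP//B3LYP-D3(BJ)/def2-SVP raises the barrier, counted from the separated molecules, by 7.5 kcal/mol.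

The path ends at `COC(=O)Cc1cn(C)nn1`. It closes with a reaction energy that comes to -73.6 kcal/mol between the minima at the two ends of the path, in electronic energy at ωB97M-V/def2-TZVP//B3LYP-D3(BJ)/def2-SVP in the gas phase. The step also has a reaction energy that comes to -78.4 kcal/mol between the separate, relaxed molecules of the two sides, in electronic energy at ωB97M-V/def2-TZVP//B3LYP-D3(BJ)/def2-SVP in the gas phase. The blind forecast of -61.0 kcal/mol for the reaction energy in electronic energy between the separate, relaxed molecules of the two sides at ωB97M-V/def2-TZVP//B3LYP-D3(BJ)/def2-SVP in the gas phase proved 17.4 kcal/mol too high.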